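When a vinyl-carrying three-atom partner meets an alkyne with a different group on each end, which way round does the ring close?

Here are the two starting structures: `C=C/[CH:6]=[N+:4](\C)[CH2-:2]` and `C[C:3]#[C:8]C(F)(F)F`. In the nitrogen partner, C2 is a methylene end with a formal negative charge. N4 carries the formal positive charge and a methyl group, and it is double-bonded to C6, a carbon with one hydrogen and the vinyl group. In the alkyne, C3 carries a methyl group, C8 carries a trifluoromethyl group, and a triple bond joins the two. Whichever way the pieces meet, the product is a ring of five atoms: N4, C2 and C6 plus both alkyne carbons. The charges on N4 and C2 are gone from the drawing of the product, and the vinyl group stays on C6 as a passenger.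

The fork is simply the way the alkyne is turned. Path 2 is drawn as `C=C/[CH:6]=[N+:4](\C)[CH2-:2].C[C:3]#[C:8]C(F)(F)F>>C=C[C@H:6]1[N:4](C)[CH2:2][C:3](C)=[C:8]1C(F)(F)F`. On this path C6-C8 forms and C2-C3 forms, and the trifluoromethyl carbon ends up bonded to C6. Path 1 is drawn as `C=C/[CH:6]=[N+:4](\C)[CH2-:2].C[C:3]#[C:8]C(F)(F)F>>C=C[C@@H:6]1[N:4](C)[CH2:2][C:8](C(F)(F)F)=[C:3]1C`. On this path C6-C3 forms and C2-C8 forms, and the methyl-bearing carbon ends up bonded to C6. On both paths C6-N4 drops to a single bond, and the triple bond of the alkyne ends as the double bond of the ring. Nothing is drawn as breaking outright.

Atom charges and progress along the bonds both come into this. Charges are IAO charges and bond orders are Wiberg bond orders in the IAO basis, at B3LYP-D3(BJ)/def2-SVP. That leaves a few plain questions. How close are the reacting carbons at each transition state? Do the two new bonds come on evenly? How high is each barrier? And where, atom by atom, do the two transition states differ?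

Take path 2. The reacting atoms form a ring of five atoms at its transition state, and the optimised structure has C6-C8 at 2.66 Å and C2-C3 at 2.52 Å at the transition state of path 2. On progress, at the transition state of path 2, C2-C3 and C6-C8 are about equally far along.

Now turn the alkyne round. The reacting atoms again form a ring of five atoms, and the optimised structure has C6-C3 at 2.70 Å and C2-C8 at 2.44 Å at the transition state of path 1. As for progress here, C2-C8 and C6-C3 are about equally far along at the transition state of path 1.

Where do these two saddle points stand on the way from starting materials to ring? The transition state is early in both paths.

Now the energies, the figures a chemist planning this ring closure turns to. The level here is ωB97M-V/def2-TZVP//B3LYP-D3(BJ)/def2-SVP in the gas phase and the kind of energy electronic energy, save where another is named; a barrier is measured from the separated molecules. Setting the two paths side by side, from path 1 to path 2 the barrier in electronic energy above the separated molecules at ωB97M-V/def2-TZVP//B3LYP-D3(BJ)/def2-SVP in the gas phase goes up by 2.0 kcal/mol, from -4.7 kcal/mol to -2.7 kcal/mol. On these figures, path 1 is favoured over path 2, of the paths computed.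

Where do the two transition states differ? Start at C6, the carbon with the vinyl group: the charge on C6 at the transition state of path 1, -0.13 e, and that at the transition state of path 2, -0.13 e, are about the same. Then the methylene end: the charge on C2 at the transition state of path 2, -0.30 e, is more negative than that at the transition state of path 1, -0.27 e. For the alkyne carbons the calculation has C3 with a charge of -0.01 e at the transition state of path 1, beside C8 with a charge of -0.17 e. With the alkyne turned round, the optimised structure shows C3 with a charge of 0.00 e at the transition state of path 2, beside C8 with a charge of -0.18 e.

How do the two ring products compare in energy? The reaction energy in electronic energy between the separate, relaxed molecules of the two sides at ωB97M-V/def2-TZVP//B3LYP-D3(BJ)/def2-SVP in the gas phase on path 1, -87.7 kcal/mol, and that on path 2, -87.2 kcal/mol, are about the same.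

And what do the barriers look like at the level used for the geometries? The barrier in electronic energy above the separated molecules at B3LYP-D3(BJ)/def2-SVP in the gas phase on path 1, -7.1 kcal/mol, is lower than that on path 2, -4.9 kcal/mol.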